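Start with what sits beside each moving bond. `C[O:5][c:10]1ccc[cH:11][c:8]1-[n:2]1[c:4]([NH:3]c2ccccc2[O:6]C)ns/[c:7]1=N\C(S)=N\c1ccc(Cl)cc1` is case A, where N2-C8 joins a benzene ring to a five-membered ring holding two nitrogens and a sulfur. Of the four atoms beside the axis of case A, C7 bears a nitrogen substituent, C4 bears a nitrogen substituent, C11 bears a hydrogen and C10 bears a methoxy group. `C[O:14][c:21]1ccc[cH:19][c:15]1-[c:22]1[c:12]([N:18]2CCNC[CH2:16]2)ccc[cH:17]1` is case B, where C15-C22 joins two benzene rings. Of the four atoms beside the axis of case B, C19 bears a hydrogen, C21 bears a methoxy group, C17 bears a hydrogen and C12 bears a nitrogen substituent.

Alike in both: one end of the axis is a benzene ring carrying a methoxy group, and the neighbours on the partner ring include a nitrogen substituent. Different: the axis in case A ends on a ring nitrogen and its partner ring has five members, while the axis in case B runs carbon to carbon between two six-membered rings. The step, each time, is a biaryl-type turn through the plane. The drawings tell me which edges to follow, and the calculation fills in the geometry. The source of structures and energies is OrbMol v2, a neural network potential.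

Case A first. The substituent on C4 is N3, which carries H3 and a second benzene ring with its own methoxy group, and O6 is the oxygen of that group. The substituent on C7 is a nitrogen joined by a double bond, leading on to a chain that ends in a chlorinated benzene ring. Going through the plane brings C4 of case A past C11 and C7 past C10. The twist about N2-C8 of case A moves from about 70° through 13° at the saddle point to about 70°. On the edge where C4 of case A faces C11, the closest contact at the transition state is N3···H11 at 2.11 Å. In the first minimum H3···O6 of case A is 2.5 Å, at the transition state 2.2 Å, in the second minimum 2.9 Å. The group joined through C10-O5 of case A turns as well.

Now case B. Here N18 belongs to a six-membered ring with a second nitrogen at the far side, H17 sits on C17, H19 sits on C19, and O14 is the methoxy oxygen on C21. At the saddle point C21 of case B faces C17 and C19 faces C12. The angle between the two ring planes of case B is about 60° in the first minimum, 6° at the saddle point and about 60° in the second minimum. The torsion angle C21-C15-C22-C12 of case B is 173° at the transition state. Where C21 of case B passes C17, the nearest approach is O14···H17 at 1.94 Å. On the edge where C19 of case B faces C12, the closest contact at the transition state is H19···N18 at 2.02 Å. The angle C15-C22-C17 of case B moves from 119° through 120° in the transition structure to 119°. The group joined through C12-N18 of case B turns as well.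

Energies next, with the geometry in hand. Barriers start from the starting minimum, as gas-phase electronic energy. The calculation puts a 29.2 kcal/mol barrier for case A beside a barrier of 14.1 kcal/mol for case B. One starting conformer of each molecule was followed. The end of case A lies at 0.5 kcal/mol against the start, which counts as level. End minus start of case B comes to 0.0 kcal/mol, and the two count as level. A single way over the top was computed for each molecule, and others may exist. A note for my own file on where these energies come from. The potential aims to copy ωB97M-V with def2-TZVPD. Now the two tops side by side. The barrier of case A is 15.1 kcal/mol higher than that of case B. One last look at the drawings: case A carries that chain on C7 and an extra benzene ring on N3, and case B carries its six-membered nitrogen ring on C12. These are different molecules, so a gap in barrier need not come from the axis alone.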